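Start with the bonds to be made and broken in `C/[CH:2]=[CH:7]/[CH:1]=[CH:5]\[C:6](C1CC1)=[C:4]=O>>C[C@@H:2]1[CH:7]=[CH:1][CH:5]=[C:6](C2CC2)[C:4]1=O`: what joins C4 to C2, and what gives way?

The step drawn here, read from left to right, is a six-electron ring closure of a dienylketene to a cyclohexa-2,4-dienone.

What do you have on the left? The reactant, `C/[CH:2]=[CH:7]/[CH:1]=[CH:5]\[C:6](=[C:4]=O)C1CC1`, is an open chain with a ketene at one end and a methyl group at the other. C4 is the central carbon of that ketene, and C6, next to it, carries a cyclopropyl group. You will also see that the double bond C5-C1 is drawn with C6 and C7 cis to each other. And on the right? The product, `C[C@@H:2]1[CH:7]=[CH:1][CH:5]=[C:6](C2CC2)[C:4]1=O`, has a new six-membered carbon ring, in which C4 is now a ketone carbon.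

What is new on the product side? C4-C2 forms, and this bond closes the ring. What is gone? Look closely and you will find no atom leaving and no link between two atoms cut outright; what disappears is double-bond character. C4-C6 drops to a single bond. C5-C1 drops to a single bond, and C7-C2 drops to a single bond as well. In the same step C6-C5 rises to a double bond, and C1-C7 rises to a double bond.

What sits at the new bond? C2 bears the methyl group, and in the product C2 is a stereocentre, drawn with a defined configuration.

For both reaction energies the reactant side's energy is taken off the product side's: a difference between the reactant and the product, each at its lowest located minimum; the class is one in which one molecule becomes another; the geometries, the harmonic frequencies and the energies all come from one level, B3LYP-D3(BJ)/def2-SVP in the gas phase.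

This step's reaction energy is -27.6 kcal/mol in electronic energy and -25.6 kcal/mol with zero-point energy: a correction of +2.0 kcal/mol.

Zero-point energy is what vibrations hold even at absolute zero; as many molecules leave as entered, and what changes is how stiff the vibrations are.

Over all 14,077 computed steps in which one molecule becomes another, whatever their class, none larger than 26 non-hydrogen atoms, around a median of 0.0 kcal/mol, four in five of the corrections lie from -0.9 kcal/mol to +1.8 kcal/mol; a step of an unknown class can go by its electronic reaction energy alone, give or take 1.8 kcal/mol.

In this class by itself 127 steps are counted: a median correction of +1.8 kcal/mol, with four in five from +1.6 kcal/mol to +2.3 kcal/mol; this step lies inside that range.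

With the class known, add 1.8 kcal/mol to a further step's electronic reaction energy to get the one with zero-point energy, with a margin of 0.5 kcal/mol, that range's farthest reach from its median; it is the correction's spread that the margin measures: how accurate the reaction energy is at this level is another matter.

Here the rule by the count of molecules leaves -27.6 kcal/mol as it stands, and the calculation gives -25.6 kcal/mol: a gap of 2.0 kcal/mol, outside that rule's margin of 1.8 kcal/mol.

The class's rule yields -27.6 kcal/mol plus 1.8 kcal/mol, that is -25.8 kcal/mol, and leaves 0.2 kcal/mol to the computed -25.6 kcal/mol: inside the class's margin of 0.5 kcal/mol; of the two the class's rule lands nearer.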